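`C[C:8](C)=[CH:4]C(F)(F)F.C[C:1](=[O:7])[O:6][OH:10]>>C[C:8]1(C)[C@H:4](C(F)(F)F)[O:10]1.C[C:1]([OH:7])=[O:6]`

`C[C:8](C)=[CH:4]Br.C[C:1](=[O:7])[O:6][OH:10]>>C[C:8]1(C)[C@@H:4](Br)[O:10]1.C[C:1]([OH:7])=[O:6]`

The pair shown is made of two reactions of a single class: from left to right as drawn, an epoxidation of an alkene by a peracid (the Prilezhaev reaction) each time.

The single change between the two structures is the group on C4: a trifluoromethyl group in the trifluoromethyl member, a bromine atom in the bromo member. On the left-hand side of each reaction stand two molecules, an alkene and peracetic acid. In the alkene, C8 bears two methyl groups and is doubly bonded to C4, which bears a hydrogen and the varied group. In the peracid, C1 carries a methyl group, a double bond to O7 and a single bond to O6, and O6 is joined to O10, which bears H10. On the right-hand side stand an epoxide and acetic acid. The right-hand side has three bonds that the left-hand side lacks: C8-O10 and C4-O10, which close a three-membered ring of C8, C4 and O10, and H10-O7, a new bond in the acid. Gone are O10-H10 and O10-O6. C8-C4 drops to a single bond, C1-O7 drops to a single bond, and O6-C1 rises to a double bond. The varied group sits directly on C4, an atom whose bonds change, on both sides: on a carbon of the double bond at the left, on a carbon of the ring at the right.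

Lower means more negative or less positive, and a lower member is named only where the two differ by more than 1.0 kcal/mol; a reaction energy is, for both members, the difference between the separate, relaxed molecules of the two sides, left-hand side subtracted from right-hand side; neither the kind of energy nor the medium changes: each number is an electronic reaction energy in the gas phase; the same structures, those optimised at B3LYP-D3(BJ)/def2-SVP, are used at both levels.

At B3LYP-D3(BJ)/def2-SVP, -48.7 kcal/mol is computed as the reaction energy of the trifluoromethyl member, -50.3 kcal/mol as that of the bromo member: the bromo member is lower in reaction energy by 1.6 kcal/mol.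

The reaction energies at B3LYP-D3(BJ)/def2-TZVP are -45.1 kcal/mol (the trifluoromethyl member) and -47.7 kcal/mol (the bromo member); the bromo member's reaction energy is the lower of the two, by 2.6 kcal/mol.

The difference, the bromo member's reaction energy less the trifluoromethyl member's, is itself a reaction energy: that of a formal exchange, the bromo member's reaction run forwards and the trifluoromethyl member's run backwards.

Between B3LYP-D3(BJ)/def2-SVP and B3LYP-D3(BJ)/def2-TZVP the shifts in reaction energy are +3.6 kcal/mol for the trifluoromethyl member, +2.6 kcal/mol for the bromo member; with its sign, the difference is -1.6 kcal/mol before and -2.6 kcal/mol after the change, 1.0 kcal/mol apart.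

For this class the count runs over 570 pairs, which draw on 412 reactions: by size, reaction energies shift by 2.9 kcal/mol in the median and differences change by 0.2 kcal/mol; eight in ten differences change by no more than 0.5 kcal/mol; for the 314 pairs that can be ranked at B3LYP-D3(BJ)/def2-SVP, the ranking at B3LYP-D3(BJ)/def2-TZVP is the same in 302, reversed in none and too close to call in 12; this pair was itself counted.

If the pair is a new one of this class, no correction is applied: the difference at B3LYP-D3(BJ)/def2-SVP is taken over at B3LYP-D3(BJ)/def2-TZVP, and eight times out of ten that misses by 0.5 kcal/mol or less; of the 314 ranked pairs the ranking survives in 302; for a single reaction energy the median shift is 2.9 kcal/mol, two times the difference's 0.2 kcal/mol or more; the 0.5 kcal/mol reflects how the differences scatter, not how accurate either level is.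

In this pair the difference changes by 1.0 kcal/mol, outside the rule's 0.5 kcal/mol; and the bromo member keeps the lower reaction energy from B3LYP-D3(BJ)/def2-SVP to B3LYP-D3(BJ)/def2-TZVP.

How often such an estimate holds was counted on some computed cases of the class; for further cases it may hold less often.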